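Picture what the forecaster had on the desk: two drawn molecules, the list of bonds that change, and the question. What was missing? Every number of the calculation. The two molecules are quickly named: partner A is `C/[CH:9]=[CH:4]\[CH3:6]`, which bears C4, C6, H6 and C9, and partner B is `N[CH:1]=[O:8]`, which bears C1 and O8. Read the drawings with me. C1-C9 forms, O8-H6 forms, and C6-H6 breaks. The double bond C9-C4 drops to a single bond, C4-C6 rises to a double bond, and the carbonyl bond C1-O8 drops to a single bond. Count the reacting atoms and you find a ring of six.

How did the forecast run from there? The forecaster reasoned that the amino group on the carbonyl carbon feeds its lone pair into the carbonyl. It reasoned that this should leave the carbonyl carbon a poor acceptor for the electrons of the alkene, so the climb was expected to exceed that of a plain aldehyde. The forecaster thought that a hard step with little driving force should place the saddle point in the middle of the path. For the geometry, the forecaster pictured a new carbon-carbon bond still stretched at the top, and it expected the hydrogen to sit roughly midway between its old carbon and the oxygen. The forecaster argued that a deactivated carbonyl should pull the carbon-carbon distance in somewhat.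

Now to the calculation, geometry before energy. Is there any stop on the way? Along the computed route the path runs in one stage. The saddle point shows C1-C9 at 2.17 Å and O8-H6 at 1.17 Å and C6-H6 at 1.48 Å at the transition state. The hydrogen, forecast to sit roughly midway, thus lies nearer the oxygen. What moves at the top? The calculation gives a single imaginary frequency of 1170i cm-1; in it, C6-H6 makes up 51% of the stretching of the three forming and breaking bonds in the imaginary mode, and O8-H6 makes up 47% of the stretching of the three forming and breaking bonds in the imaginary mode. A word on terms: by bond order is meant the Wiberg bond order in the IAO basis, by charge the IAO charge, at B3LYP-D3(BJ)/def2-SVP. On that scale the calculation finds that the three forming and breaking bonds have made 55% of their change in bond order on average at the transition state.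

How high is the climb? A convention comes with the answer: unless something else is named, an energy here is an electronic energy at ωB97M-V/def2-TZVP on geometries from B3LYP-D3(BJ)/def2-SVP in the gas phase, and a barrier is counted from the complex of the two partners. The calculation gives a 45.7 kcal/mol barrier in electronic energy above the complex of the two partners at ωB97M-V/def2-TZVP//B3LYP-D3(BJ)/def2-SVP in the gas phase. Across the methods, the same saddle point gives a barrier in electronic energy above the complex of the two partners in the gas phase of 41.2 kcal/mol at B3LYP-D3(BJ)/def2-SVP, 43.5 kcal/mol at M06-2X/def2-TZVP and 45.7 kcal/mol at ωB97M-V/def2-TZVP. For the step from end to end the calculation gives a reaction energy of 9.1 kcal/mol in electronic energy between the minima at the two ends of the path at ωB97M-V/def2-TZVP//B3LYP-D3(BJ)/def2-SVP in the gas phase.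

Now go through the items one by one. On the barrier: the blind forecast of 40.0 kcal/mol for the barrier in electronic energy above the complex of the two partners at ωB97M-V/def2-TZVP//B3LYP-D3(BJ)/def2-SVP in the gas phase came out 5.7 kcal/mol too low. On the place of the saddle point along the path: the blind forecast that the transition state would be central holds: the saddle point is central. On the new carbon-carbon bond: the blind forecast of 2.10 Å for C1-C9 at the transition state came out 0.07 Å too short, which counts as a hit. On the bond from carbon to the moving hydrogen: the forecast of 1.38 Å for C6-H6 came out 0.10 Å too short, which counts as a hit.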